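Start with what sits on the reacting atoms in this drawing: `N#CC[C:4]#[N+:6][S-:9].C/[N:7]=[CH:5]/CCC#N>>C[N:7]1[C:4](CC#N)=[N:6][S:9][C@@H:5]1CCC#N`. As drawn, from left to right, this step is a 1,3-dipolar cycloaddition of a nitrile sulfide to an imine. On the left you have two molecules. What does the nitrile sulfide carry? In `N#CC[C:4]#[N+:6][S-:9]`, C4 bears a cyanomethyl group and is triply bonded to N6, which has the formal plus charge, while S9 at the end of the chain has the formal minus charge. And the imine? In `C/[N:7]=[CH:5]/CCC#N`, N7 carries a methyl group, C5 carries one hydrogen and a cyanoethyl group, and a double bond joins N7 and C5. What stands on the right? You find one neutral molecule, `C[N:7]1[C:4](CC#N)=[N:6][S:9][C@@H:5]1CCC#N`. It contains a five-membered ring. Which bonds are new? C4-N7 forms, joining the nitrile carbon to the imine nitrogen, and S9-C5 forms, joining the sulfur to the imine carbon. Which are gone? As drawn, no pair of atoms loses its bond outright. N7-C5 drops to a single bond, and C4-N6 is drawn triple on the left and double on the right. N7 now has three carbon neighbours: the methyl carbon, C4 and C5. C5 is drawn as a stereocentre, bonded to S9, N7, its hydrogen and the cyanoethyl group.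

The comparison is of electronic energies in the gas phase; by reaction energy is meant the difference between the separate, relaxed molecules of the two sides; the two levels differ in how the energy is computed, not in the structures: the geometries are those of B3LYP-D3(BJ)/def2-SVP. This step's reaction energy reads -48.0 kcal/mol at B3LYP-D3(BJ)/def2-SVP and -53.9 kcal/mol at ωB97M-V/def2-TZVP: the reaction energy shifts by -5.9 kcal/mol. Within the class, over 69 counted steps, the median shift is -5.4 kcal/mol, with eight of ten between -6.8 kcal/mol and -4.4 kcal/mol; among those counted, this step lies inside that span. With a further step of this class in hand, take 5.4 kcal/mol off the value at B3LYP-D3(BJ)/def2-SVP, and the result estimates that step's reaction energy at ωB97M-V/def2-TZVP, give or take 1.4 kcal/mol, as far as that span reaches from the median; the margin tells how well the one level can stand in for the other in this class, not how accurate either is. Applied to this step, the rule turns -48.0 kcal/mol into -53.4 kcal/mol (less 5.4 kcal/mol); at ωB97M-V/def2-TZVP the calculation gives -53.9 kcal/mol; the difference, 0.5 kcal/mol, is inside the margin.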